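`CN1[CH2:4][CH:1]=[CH:9][CH2:6]1>>Cn1[cH:4][cH:1][cH:9][cH:6]1.[H][H]`

`CO[C:9]1=[CH:1][CH2:4]N(C)[CH2:6]1>>CO[c:9]1[cH:1][cH:4]n(C)[cH:6]1.[H][H]`

The pair shown is made of two reactions of a single class: from left to right as drawn, a loss of dihydrogen from a five-membered ring (a 1,4-elimination across the ring) each time.

Single change between the two: the hydrogen on C9 of the hydrogen member is a methoxy group in the methoxy member. Left-hand side of each reaction: one molecule, a five-membered ring of four carbons and one nitrogen, with a methyl group on the nitrogen. C4 and C6 are the two methylene carbons flanking that nitrogen, and C1 and C9 are joined by the ring's double bond. Right-hand side: two molecules, the ring with one hydrogen left on each of C4 and C6, plus dihydrogen. New on the right is the H4-H6 bond; C4-H4 and C6-H6 are gone. In the ring as drawn, C4-C1 rises to a double bond, C9-C6 rises to a double bond, and C1-C9 drops to a single bond. The methoxy group sits on C9 on both sides: directly next to C6, which loses H6, with C1 between it and C4, which loses H4.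

The four numbers rest on the structures optimised at B3LYP-D3(BJ)/def2-SVP, on which the harmonic frequencies are computed at the same level; the reaction energies compared come from the single level B3LYP-D3(BJ)/def2-SVP, for the gas phase; both reaction energies are defined alike: the difference between the separate, relaxed molecules of the two sides, with the left-hand side subtracted; reaction energies are ranked with their signs, the more negative being the lower, and not ranked at 1.0 kcal/mol or less apart; free energy is meant at 298.15 K, with each molecule as an ideal gas at 1 atm; one molecule ends as two in both reactions: translation and rotation are gained at the cost of vibration, a gain of entropy that the free energy counts and the electronic energy does not.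

For the reaction energy in electronic energy the calculation returns 3.6 kcal/mol for the hydrogen member and 9.9 kcal/mol for the methoxy member: the hydrogen member is lower in reaction energy by 6.3 kcal/mol.

In free energy the reaction energy of the hydrogen member is -11.2 kcal/mol and that of the methoxy member -5.9 kcal/mol, so that the hydrogen member lies 5.3 kcal/mol lower.

Run the methoxy member's reaction forwards and the hydrogen member's backwards, on paper: the energy of that exchange is the methoxy member's reaction energy less the hydrogen member's.

On going from electronic energy to free energy the reaction energy of the hydrogen member shifts by -14.8 kcal/mol, the one of the methoxy member by -15.8 kcal/mol; the difference reads +6.3 kcal/mol in electronic energy and +5.3 kcal/mol in free energy and so changes by 1.0 kcal/mol.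

For this class the count runs over 213 pairs, which draw on 178 reactions: a pair's difference changes by a median of 0.2 kcal/mol, against 14.7 kcal/mol for a reaction energy alone, both as sizes; in eight pairs out of ten the change is 0.4 kcal/mol or less; a lower member can be named in electronic energy in 88 pairs: in free energy the same member is lower in 74, the other in none, and the call is too close in 14; that count includes this pair.

If a further pair from the class is to be judged, take the difference as it stands in electronic energy and use that value in free energy: eight pairs out of ten stay within 0.4 kcal/mol; in 74 of the 88 ranked pairs the lower member stays the same; for a single reaction energy the median shift is 14.7 kcal/mol, two times the difference's 0.2 kcal/mol or more; the accuracy of the harmonic treatment is not what these counts test.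

For this pair the rule is off by 1.0 kcal/mol, a miss outside the 0.4 kcal/mol that covers eight pairs in ten; in electronic energy as in free energy, the lower reaction energy belongs to the hydrogen member.

How often such an estimate holds was counted on some computed cases of the class; for further cases it may hold less often.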